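Bonds to make and break in `CC(C)(C)/[N:4]=[C:8](\C)[O:5][C:9](C)=O>>CC(C)(C)[N:4]([C:9](C)=O)[C:8](C)=[O:5]`: N4-C9 to make, O5-C9 to break. Start with the left side. N4 is a nitrogen doubly bonded to C8 and singly bonded to a tert-butyl group, and it carries a lone pair. C8 also bears a methyl group and O5. O5 links C8 to C9, and C9 is the carbon of an acetyl group, with its own methyl group and its own carbonyl oxygen. As drawn, the tert-butyl group and the methyl group on C8 stand on the same side of the double bond, so O5 stands across from the tert-butyl group.

N4 and O5 are both attached to C8, so the acetyl group has to pass from one neighbour of C8 to the other. C9 keeps its methyl group and its carbonyl oxygen throughout. All that changes at C9 is its partner: O5 on the left, N4 on the right.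

Now the right side. N4 has three single bonds, to the tert-butyl group, to C8 and to C9. C8 is now a carbonyl carbon, with O5 as its oxygen and its methyl group still in place, so the product has two acetyl groups on one nitrogen. Drawn plainly, those two groups are identical, and the labels are what tell them apart.

Counting up: one bond forms and one breaks, while C8-O5 rises to a double bond and C8-N4 drops to a single bond. Nothing enters or leaves, so both sides hold the same atoms. What I want from this step is the height of the saddle point between these two structures.

Energies are electronic, at B3LYP-D3(BJ)/def2-SVP; the barrier is counted from the minimum at the reactant end of the path; each number in a solvent rests on single points at the gas-phase geometries and is set against the gas phase; 0.5 kcal/mol or less counts as about the same. The calculation finds a barrier of 14.6 kcal/mol in the gas phase. In the conductor-like model acetonitrile lowers the barrier by 1.3 kcal/mol and toluene lowers it by 0.7 kcal/mol. In SMD acetonitrile lowers the barrier by 1.5 kcal/mol and toluene lowers it by 1.1 kcal/mol. For each solvent the two continuum models, the conductor-like one and SMD, give barriers within 0.5 kcal/mol of each other. The charges are IAO charges. N4 is the nitrogen bearing the tert-butyl group, C8 the carbon bearing a methyl group between N4 and O5, O5 the oxygen between C8 and C9 on the left, and C9 the acetyl carbon, and at these atoms N4-C9 forms, O5-C9 breaks, C8-O5 rises to a double bond and C8-N4 drops to a single bond. The labelled atoms bear about as much charge, whatever its sign, at the transition state as at the reactant end of the path. Of every 100 steps computed alike whose labelled atoms bear about as much charge, signs aside, at the transition state, acetonitrile in the conductor-like model lowers the barrier in 54, leaves it about the same in 33 and raises it in 13: this step is one of the 54 with the lower barrier; in SMD acetonitrile lowers this step's barrier.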